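`O[C:4](O)=[O:3].C=[N:8][O:2]C`

Carbonic acid, as drawn, carries two hydroxyl groups on C4, and its third oxygen, O3, is doubly bonded to that carbon. In the oxime ether, O2 sits between N8 and a methyl group, and N8 is doubly bonded to a methylene carbon. The step as drawn is `O[C:4](O)=[O:3].C=[N:8][O:2]C>>C=[N:8][O:3][C:4](O)(O)[O:2]C`. Two bonds form, O2-C4 and N8-O3; O2-N8 breaks, and C4-O3 drops to a single bond. The atoms O2, C4, O3 and N8 make up a ring of four atoms at the transition state.

The forecaster reasoned that C4 would act as the electrophile and O2 as the nucleophile. O2 should then reach toward C4 first, building a tetrahedral carbon. The forecaster argued that O2-N8 would break next, and that O3 would close onto N8 only afterwards. The path was expected to run in two stages, with the cleavage of O2-N8 ahead of the formation of N8-O3. The forecaster judged that the transition state would be late, since the old nitrogen-oxygen bond would have to be gone before the new one could be gained. The forecaster expected a high barrier for a four-center exchange with no strong driving force.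

Throughout, energies are given in electronic energy at B3LYP-D3(BJ)/def2-SVP in the gas phase, unless something else is named, and a barrier is counted from the complex of the two partners; bond orders are Wiberg bond orders in the IAO basis and charges are IAO charges.

Around O2 and N8, 24% into the stretch of the path in which the bonds change, the electronic energy at B3LYP-D3(BJ)/def2-SVP in the gas phase stands at 49.5 kcal/mol above the complex of the two partners; O2-C4 is 1.89 Å long (bond order 0.22), N8-O3 is 2.25 Å long (0.04), O2-N8 is 1.71 Å long (0.83).

Where does the transition state lie? The transition state lies at 52% of the stretch of the path in which the bonds change. And how do O2-C4, N8-O3 and O2-N8 stand there? 52% into the stretch of the path in which the bonds change, the electronic energy at B3LYP-D3(BJ)/def2-SVP in the gas phase stands at 75.8 kcal/mol above the complex of the two partners; O2-C4 is 1.61 Å long (bond order 0.60), N8-O3 is 2.06 Å long (0.36), O2-N8 is 1.95 Å long (0.44). At the transition state, N8-O3 is less advanced than O2-N8. As for the position of this saddle point, the blind forecast that the transition state would be late does not hold: judged by how far the bond changes have come at the transition state, 51% on average (under 40% early, over 60% late), the transition state is central; the per cent of the stretch says where it lies on the way, which is another measure.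

The height of this point comes out as an 80.5 kcal/mol barrier in electronic energy above the complex of the two partners at ωB97M-V/def2-TZVP//B3LYP-D3(BJ)/def2-SVP in the gas phase. The climb along the path itself amounts to a 75.8 kcal/mol barrier in electronic energy above the complex of the two partners at B3LYP-D3(BJ)/def2-SVP in the gas phase. The blind forecast of 45.0 kcal/mol for the barrier in electronic energy above the complex of the two partners at B3LYP-D3(BJ)/def2-SVP in the gas phase was 30.8 kcal/mol too low.

Regarding the course of the bond changes, the blind forecast that the path would run in two stages does not hold: along the path the bonds change in one stage. The forecast that O2-N8 would change before N8-O3 along the path has the numbers leaning in its favor: they put O2-N8 ahead, though not by enough on every measure for a firm call.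

Next comes the region around O3 and N8: 76% into the stretch of the path in which the bonds change, the electronic energy at B3LYP-D3(BJ)/def2-SVP in the gas phase stands at 57.8 kcal/mol above the complex of the two partners; O2-C4 is 1.45 Å long (bond order 0.86), N8-O3 is 1.83 Å long (0.77), O2-N8 is 2.12 Å long (0.08). At 76% of that stretch the path is not yet at its end: the energy there lies 43.7 kcal/mol above the minimum at the product end of the path. The calculation gives a 14.1 kcal/mol reaction energy in electronic energy between the minima at the two ends of the path at B3LYP-D3(BJ)/def2-SVP in the gas phase.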